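Bonds to make and break in `COC[C:8]1([N+:6](=[O:2])[O-:9])CCC[CH2:1]1>>COC[C:8]1=[CH:1]CCC1.[N:6](=[O:2])[OH:9]`: H1-O9 forms, while H1-C1 and C8-N6 break. The step drawn here, read from left to right, is a five-centre loss of nitrous acid from a nitroalkane. The reactant, `COC[C:8]1([N+:6](=[O:2])[O-:9])CCC[CH2:1]1`, is a cyclopentane whose five-membered ring consists of C8, three methylene carbons and C1. C8 is a quaternary ring carbon: it carries the nitro group through C8-N6 and also bears a methoxymethyl side chain. C1 is the ring methylene directly bonded to C8, and H1 is one of its two hydrogens. In the nitro group, N6 has the formal positive charge, O2 is the doubly bonded oxygen, and O9 is the singly bonded oxygen with the formal negative charge. Along the bonds, the path from H1 to O9 runs through C1, C8 and N6. In the alkene product, `COC[C:8]1=[CH:1]CCC1`, C1-C8 rises to a double bond, C8 bears the methoxymethyl group as its side chain, and C1 bears one hydrogen. The other product, `[O:2]=[N:6][OH:9]`, has the former H1 on O9, and N6 is neutral as drawn. Barriers from the reactant at its lowest located minimum, in electronic energy, in the gas phase, on geometries optimised at B3LYP-D3(BJ)/def2-SVP. Between B3LYP-D3(BJ)/def2-SVP and ωB97M-V/def2-TZVP this step's barrier moves by +3.0 kcal/mol: from 40.9 kcal/mol to 43.9 kcal/mol. The moves of 94 steps computed alike in its class have the median +3.1 kcal/mol; eight of ten moves range from +2.5 kcal/mol to +4.5 kcal/mol: this step lies inside that span. Take the barrier at B3LYP-D3(BJ)/def2-SVP of a next step computed alike and add the median of its class; the barrier at ωB97M-V/def2-TZVP should lie within 1.4 kcal/mol of that: for eight of ten or more of the counted steps the allowance was enough. With no median added, this step's two barriers, 40.9 kcal/mol and 43.9 kcal/mol, are 3.0 kcal/mol apart; adding the median gives 44.0 kcal/mol and leaves 0.1 kcal/mol: within the allowance. This step is not among the 94 steps counted.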